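The first thing the forecaster thought on seeing the two structures was that a carbon substituent would be walking from one atom to its neighbour. Let us put them up: the reactant `[H]/[N:4]=[N:3]/[C:5](=C)[C:6](=C)O` and the product `[H]/[N:4]=[N+:3](/[C-:5]=C)[C:6](=C)O`. As drawn, C6 carries the hydroxyl group and a methylene end, and it is attached to C5. C5 is attached to N3, and N3 is doubly bonded to N4. In the product C6 sits on N3. So C6-N3 forms and C6-C5 breaks, and in the drawing N3 takes a formal positive charge while C5 takes a formal negative one.

The forecaster pictured C6 bridging its old and its new partner on the way across. It reasoned that the neutral reactant offers no push toward this shift. The hydroxyl group on C6 was thought to help a bridging carbon somewhat, but in the forecaster's view that help could not pay for making formal charges out of a neutral molecule. The forecaster judged the product to be costly in energy. It reasoned that the transition state should therefore look like the product, with C6 expected to stand closer to N3 than to C5. The old bond should then be stretched well beyond its starting length, and the new bond was expected to be shorter than that yet still longer than an ordinary single bond of its kind. For the barrier, the forecaster argued that the cost of the product and a poor overlap at the accepting nitrogen should both add to the climb.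

Now we let the calculation speak, geometry before energy. At the saddle point C5, C6 and N3 make a ring of three atoms, with N4 outside it. The optimised structure has C6-N3 at 1.59 Å at the transition state, against C6-N3 at 1.46 Å at the product end of the path. For this new bond, the blind forecast of 1.85 Å for C6-N3 at the transition state came out 0.26 Å too long. We move to the bond that C6 gives up. It starts with C6-C5 at 1.49 Å at the reactant end of the path, and the saddle point shows C6-C5 at 1.82 Å at the transition state. The forecast of 2.05 Å for C6-C5 came out 0.23 Å too long.

How far have the two bonds come? A word on terms for what we write next: by bond order is meant the Wiberg bond order in the IAO basis, by charge the IAO charge, at B3LYP-D3(BJ)/def2-SVP. We find a C6-N3 bond order of 0.67 at the transition state and a C6-C5 bond order of 0.46. In terms of progress, C6-N3 has made 71% of its change in bond order, and C6-C5 has made 54% of its change in bond order. We note on the board that on average the two forming and breaking bonds stand at 63% of their change in bond order. On the position of the saddle point along the path, the blind forecast that the transition state would be late holds: the transition state is late.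

That leaves the height. Our convention for energies: barriers are counted from the minimum at the reactant end of the path; unless something else is named they are given in electronic energy, in the gas phase, at ωB97M-V/def2-TZVP//B3LYP-D3(BJ)/def2-SVP. The product end of the path lies at a reaction energy in electronic energy between the minima at the two ends of the path at ωB97M-V/def2-TZVP//B3LYP-D3(BJ)/def2-SVP in the gas phase that comes to 52.7 kcal/mol. The climb to the saddle point comes out as a barrier of 84.6 kcal/mol in electronic energy above the minimum at the reactant end of the path at ωB97M-V/def2-TZVP//B3LYP-D3(BJ)/def2-SVP in the gas phase. Against that number, the blind forecast of 52.0 kcal/mol for the barrier in electronic energy above the minimum at the reactant end of the path at ωB97M-V/def2-TZVP//B3LYP-D3(BJ)/def2-SVP in the gas phase came out 32.6 kcal/mol too low.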